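Given the chain of two computed steps `C[C:7]1([CH:2](N)[OH:3])C[C:5]1=[O:1]` to `C/C(=C/N)CC(=O)O` to `C[C@@]12C[C@]1(O)O[C@@H]2N`, which bonds change in each step, how does each saddle point look, and how high do the energies of the chain lie?

In step 1 C5-O3 forms and C5-C7 and C2-O3 break. What that leaves behind can be read off the two drawings. The starting molecule, written with labels as `C[C:7]1([CH:2](N)[OH:3])C[C:5]1=[O:1]`, holds a three-membered ring with a ketone carbon in it. C5 is that ketone carbon, and O1 is its carbonyl oxygen. C7 is its neighbour in the ring and bears a methyl group and the carbon C2. C2 in turn carries an amino group, one hydrogen and the hydroxyl oxygen O3.

The product of this step is `C/[C:7](C[C:5](=[O:1])[OH:3])=[CH:2]/N`. That ring is gone: C5-C7 breaks, and the carbons now stand in an open chain, with a methylene group between C5 and C7. The hydroxyl group has changed its carbon: C2-O3 breaks and C5-O3 forms. C5 is now the carbon of a carboxylic acid group, bonded to O1 by a double bond and to O3 by a single one. O3 bears its hydrogen on both sides of the step. On the other flank of the molecule C7-C2 rises to a double bond, with the amino group on C2 and the methyl group on C7.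

The atoms that react are C5, C7, C2 and O3, and at the saddle point they form a ring of four atoms. Bond orders are Wiberg bond orders in the IAO basis and charges are IAO charges, at B3LYP-D3(BJ)/def2-SVP on the data set's geometries. How far has each changing bond come in that one picture? The optimised saddle point has lengths of 1.57 Å for C5-C7 and 1.99 Å for C2-O3 and 1.74 Å for C5-O3 at the saddle point of step 1. For the two bonds that break the analysis gives a bond order of 0.75 for C5-C7 and a bond order of 0.36 for C2-O3. For the bond that forms it finds a bond order of 0.52 for C5-O3, and beside it stands a bond order of 1.07 for C7-C2.

Now the question of height. All energies here are electronic energies, without zero-point or thermal corrections, at B3LYP-D3/TZVP in the gas phase; a barrier counts from the molecule before its step, optimised on its own. The RGD1 data set reports no path followed from any of these saddle points at a DFT level: it tied each to its reaction by a trained classifier; the energies, at B3LYP-D3/TZVP, are the set's; the bond orders and charges, at B3LYP-D3(BJ)/def2-SVP on its geometries, are ours. The data set lists step 1 in the opposite direction: there the side told here as the reactant is listed as the product, and the barrier told here is counted from the data set's own energies of the saddle point and of that side. The climb comes out as a barrier of 31.5 kcal/mol for step 1. The step comes with a reaction energy of -46.0 kcal/mol for step 1. The way back has a reverse barrier of 77.4 kcal/mol for step 1.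

Which of several like atoms carries a label into the next step is our convention, no finding; otherwise an atom keeps its label throughout.

In step 2 C5-C7 and C2-O1 form. The reactant is the open-chain acid `C/C(=C/N)CC(=O)O`, and the product is `C[C@@:7]12C[C@:5]1([OH:3])[O:1][C@@H:2]2N`. In the acid, C5 holds two oxygens, O1 by the double bond and O3 as the hydroxyl group. O1 is the one that reacts now: C2-O1 forms, and C5-O1 drops to a single bond. On the carbon side C5-C7 forms, and C7-C2 drops to a single bond. The product has no double bond left. It is bicyclic: a three-membered ring of carbons and a four-membered ring with one oxygen share one bond. The carbon ring is made of C7, the methylene carbon and C5. The ring with the oxygen is made of C7, C5, O1 and C2. The bond they share is C5-C7, the carbon-carbon bond that forms here. C5 holds the hydroxyl oxygen O3 outside both rings, C2 holds its amino group and C7 its methyl group. The drawing marks C7, C5 and C2 as stereocentres.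

Here too the atoms that react, C5, C7, C2 and O1, form a ring of four atoms at the saddle point. Its geometry shows lengths of 1.62 Å for C5-C7 and 2.17 Å for C2-O1 at the saddle point of step 2. The two bonds that form have a bond order of 0.67 for C5-C7 and a bond order of 0.26 for C2-O1. The other two sides of that ring of four atoms stand at a bond order of 1.08 for C7-C2 and a bond order of 1.20 for C5-O1. For this step the calculation finds a barrier of 70.9 kcal/mol for step 2. It comes with a reaction energy of 54.1 kcal/mol for step 2. The way back has a reverse barrier of 16.8 kcal/mol for step 2.

From the first structure to the last, by the labels: C5-O3 and C2-O1 are there at the end and were not at the start; C2-O3 was there at the start and is not at the end; C5-C7 breaks and forms again on the way.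

All three structures have now been read, and the two steps can be laid on one scale. Each step is an entry of its own in the data set; we have joined them: one entry's product is the next entry's reactant, and its energies in the two entries agree within 0.05 kcal/mol. Whether a molecule would take this road, the numbers do not say. The second saddle point shows how a height on that scale is made: the product of step 1 lies 46.0 kcal/mol below the starting molecule; step 2's barrier is 70.9 kcal/mol; so its saddle point lies 24.9 kcal/mol above the starting molecule. On the top of the profile: the highest point of this chain is the saddle point of step 1, 31.5 kcal/mol above the starting molecule. On the closing structure: this chain ends 8.1 kcal/mol above the starting molecule. On the barriers: step 2 has the largest barrier, 70.9 kcal/mol, which is also the largest rise to any later saddle point: judged by electronic energy, it is the slowest step of this chain. The slowest step of this chain is not its highest point: step 2 has the largest barrier, and the highest point is the saddle point of step 1.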